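As drawn, `C[C:6](=[O:5])/[CH:7]=[C:4](/[N+](=O)[O-])[CH3:3]>>C/[C:6]([OH:5])=[CH:7]/[C:4]([N+](=O)[O-])=[CH2:3]` places a nitro group and a methyl carbon, C3, on the alkene carbon C4, while C6 carries the carbonyl oxygen O5 and a second methyl group. The step drawn here, read from left to right, is a [1,5] sigmatropic shift of hydrogen from a methyl group, cis to the carbonyl group, to the oxygen of an enone or enal, giving a dienol. The reactant is an enone: C6 is its carbonyl carbon, and C7, bearing one hydrogen, joins C6 by a single bond and C4 by a double bond. The hydrogen H3 is one of the three on C3. The bond H3-C3 breaks and H3-O5 forms. C3-C4 rises to a double bond, C4-C7 drops to a single bond, C7-C6 rises to a double bond, and C6-O5 drops to a single bond. In the product, a dienol, O5 bears the former H3 as a hydroxyl group, and C3 is a methylene end. In this class one molecule passes through the saddle point; its barriers here are measured from the reactant at its lowest located minimum, at B3LYP-D3(BJ)/def2-SVP, gas phase, on that level's own geometries and harmonic frequencies. At absolute zero the vibrations still hold energy, the zero-point energy; its change up to the saddle point corrects the electronic barrier. With zero-point energy the barrier of this step reads 26.0 kcal/mol, in electronic energy 28.8 kcal/mol: they differ by the correction, -2.8 kcal/mol. With 225 of the class's steps counted the median correction is -2.6 kcal/mol; four in five range from -2.8 kcal/mol to -2.5 kcal/mol; the step told here lies at the lower end of that range. Once 2.6 kcal/mol was taken off, the electronic barrier came within the margin, 0.2 kcal/mol, of the barrier with zero-point energy in at least four of five counted steps; estimate a further step likewise. Applied here the rule yields 26.2 kcal/mol, the calculation 26.0 kcal/mol; that leaves 0.2 kcal/mol, which is inside the margin.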